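The step as drawn: `c1ccc(COc2ncc([C@H]([CH2:6])F)cc2)cc1-c1c(C)cccc1C.[CH:9](=[CH2:8])C(=O)OC>>C(=O)(OC)[CH:9][CH2:8][CH2:6][C@H](F)c1ccc(OCc2cccc(-c3c(cccc3C)C)c2)nc1`. I begin with the bonds. C6-C8 forms. As drawn, no bond breaks. C8-C9 falls to a single bond.

In kind, the step is an addition of a carbon radical to an alkene that carries an acceptor group.

Now the neighbours. C6 is a methylene end with one unpaired electron. It hangs on a carbon that carries fluorine and a pyridine ring. That ring carries an oxygen-linked benzyl arm with a dimethylphenyl group on it. On the alkene, C8 is the bare methylene end. C9 carries the ester group and one hydrogen. In the product, C6 is bonded to C8, and the unpaired electron sits on C9, next to the ester group.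

Two questions on geometry come next. How close do C6 and C8 get at the saddle point? How far has C8-C9 stretched there? The optimised structure shows C6-C8 of length 2.35 Å at the saddle and C8-C9 measuring 1.35 Å in the transition state. For the alkene bond I also note C8-C9 at 1.32 Å at the start of the path. The finished skeleton has C6-C8 measuring 1.54 Å at the path's end and C8-C9 measuring 1.48 Å at the product end.

I have the geometry. Now I turn to energy, and I fix the convention: gas-phase electronic energy is meant, counted from the complex of both partners. Both geometries and energies come from OrbMol v2, which is a neural network potential. How high is the climb for this addition? The step costs a 6.7 kcal/mol barrier. Where does it finish? I write down a -28.3 kcal/mol reaction energy, between the path's two minima. A single arrangement and conformer of the partners was followed, and a lower one may exist. The potential was trained to match ωB97M-V/def2-TZVPD.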